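Start with what sits on the reacting atoms. Take `C[N-:8][N+:4]#[C:6]c1cccc(Cl)c1`: you can see a methyl group on N8, which also carries the formal negative charge, then N4 with the formal positive charge, and then C6, which is triply bonded to N4 and carries a phenyl ring with a chlorine on it. Now take its partner, `COC(=O)[C:9]#[N:1]`: here C9 carries the ester group and is triply bonded to N1, a terminal nitrogen with no group of its own. On the other side of the arrow you have `COC(=O)[c:9]1[n:8](C)[n:4][c:6](-c2cccc(Cl)c2)[n:1]1`. Count the ring there with me: it has five atoms, three nitrogens and two carbons. In that ring N4 stands between N8 and C6, N1 between C6 and C9, and C9 between N1 and N8. Two bonds form, C6-N1 and N8-C9. Look also at C6-N4 and N1-C9: each is drawn triple on the left and stands in the ring on the right. The methyl group stays on N8, the ester group on C9 and the chlorophenyl ring on C6.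

The step drawn here, read from left to right, is a 1,3-dipolar cycloaddition of a nitrile imine to a cyano group.

Now for the ground rules of our numbers: here the level is B3LYP-D3(BJ)/def2-SVP in the gas phase, energies are told in electronic energy and a barrier is measured from the complex of the two partners, save where something else is named. Also, the bond orders are of Wiberg's kind, in the IAO basis.

Walk with me from the reactant end, and put your finger on C6 and N1, and on N8 and C9. For these two pairs of atoms, the point at 25% of the stretch of the path in which the bonds change has an electronic energy at B3LYP-D3(BJ)/def2-SVP in the gas phase of 8.3 kcal/mol above the complex of the two partners, with 2.26 Å for C6-N1 (bond order 0.19), 2.32 Å for N8-C9 (0.17).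

Where does the transition state lie? 32% of the stretch of the path in which the bonds change lies before the transition state.

How high is it? The calculation gives an 8.6 kcal/mol barrier above the complex of the two partners, in electronic energy at B3LYP-D3(BJ)/def2-SVP in the gas phase. Beside that stands a 9.7 kcal/mol barrier above the complex of the two partners, in electronic energy at ωB97M-V/def2-TZVP//B3LYP-D3(BJ)/def2-SVP in the gas phase.

How far have C6-N1 and N8-C9 come at that saddle point? At the transition state the two forming bonds stand, on average, at 18% of their change in bond order; under 40% counts as early and over 60% as late, so it is early; the per cent of the stretch measures something else, the place on the way.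

Is one of the two ahead of the other there? At the transition state, C6-N1 and N8-C9 are about equally far along.

And do C6-N1 and N8-C9 change together along the path, or one after the other? Along the path C6-N1 and N8-C9 change together.

Where does each of them reach the midpoint of its change? C6-N1 reaches half of its change at 59% of the stretch of the path in which the bonds change, and N8-C9 reaches half of its change at 61% of that stretch.

Now go on along the path and look again at C6-N1 and N8-C9: the point at 73% of the stretch of the path in which the bonds change has an electronic energy at B3LYP-D3(BJ)/def2-SVP in the gas phase of 23.3 kcal/mol below the complex of the two partners, with 1.69 Å for C6-N1 (bond order 0.90), 1.71 Å for N8-C9 (0.84).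

The path goes on beyond the point at 73% of that stretch: the energy there is still 60.5 kcal/mol above the minimum at the product end of the path. The step has a reaction energy of -83.8 kcal/mol between the minima at the two ends of the path, in electronic energy at B3LYP-D3(BJ)/def2-SVP in the gas phase.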